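The drawing `C=CC[N+:8](=[CH2:3])[O-:7].CO[C:6](C)=[CH2:9]>>C=CC[N:8]1[CH2:3][CH2:9][C@@:6](C)(OC)[O:7]1` places an allyl group on N8, the nitrogen of the nitrone, and both a methyl group and a methoxy group on C6 of the alkene. The step drawn here, read from left to right, is a 1,3-dipolar cycloaddition of a nitrone to an alkene. On the left stand two separate molecules. The nitrone `C=CC[N+:8](=[CH2:3])[O-:7]` has a formal positive charge on N8 and a formal negative charge on O7, and C3 is a methylene end joined to N8 by a double bond. The partner `[CH2:9]=[C:6](C)OC` is an enol ether whose double bond runs between C6 and the methylene end C9. On the right stands one molecule, `C=CC[N:8]1[CH2:3][CH2:9][C@@:6](C)(OC)[O:7]1`, which carries no formal charge. Its saturated five-membered ring runs through N8, C3, C9, C6 and O7. Two bonds are new on the product side: C3-C9 joins the two methylene ends, and O7-C6 joins the oxygen of the nitrone to the substituted alkene carbon. No link between two atoms is gone; what is gone is the second bond of each of two double bonds: C3-N8 drops to a single bond, and C9-C6 drops to a single bond. On the product side, O7 and the methoxy oxygen both stand on C6, a stereocentre drawn in one configuration. In this class two molecules become one; the geometries, the harmonic frequencies and the energies all come from one level, B3LYP-D3(BJ)/def2-SVP in the gas phase; the two reaction energies told here are taken between the separate, relaxed molecules of the two sides, as the product side's energy less the reactant side's. The correction of this step is +4.0 kcal/mol: its reaction energy is -35.1 kcal/mol in electronic energy and -31.1 kcal/mol with zero-point energy. The correction is a change in zero-point energy, the energy that every vibration keeps even at absolute zero: two molecules end as one, so free motion has turned into further vibrations, and the product side holds more zero-point energy. Taking every class together, over 22,029 computed steps in which two molecules become one, none larger than 28 non-hydrogen atoms, around a median of +4.5 kcal/mol, four in five of the corrections lie from +3.4 kcal/mol to +5.6 kcal/mol; a step of an unknown class can go by this: add 4.5 kcal/mol to its electronic reaction energy, give or take 1.1 kcal/mol. That margin comes from the classes counted, most of them cycloadditions, and holds less often outside them. +4.2 kcal/mol is the median correction of 494 counted steps of this one class; four in five of them lie from +3.6 kcal/mol to +4.7 kcal/mol; this step's own correction lies inside that range. The class's rule gives a further step's reaction energy with zero-point energy as its electronic reaction energy plus 4.2 kcal/mol, give or take 0.6 kcal/mol (how far that range reaches from its median); what the margin covers is the correction's spread, not the error of a reaction energy. This step by the coarser rule: -30.6 kcal/mol, against -31.1 kcal/mol from the calculation, a gap of 0.5 kcal/mol, inside that rule's margin of 1.1 kcal/mol. The class's rule yields -35.1 kcal/mol plus 4.2 kcal/mol, that is -30.9 kcal/mol, and leaves 0.2 kcal/mol to the computed -31.1 kcal/mol: inside the class's margin of 0.6 kcal/mol; on this step the class's rule is the closer of the two.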